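`C/[N:9]=[N+:3](\C)[N-:7]C.c1coc([C:8]#[CH:2])c1`

A methyl group stands on each of the three nitrogens N9, N3 and N7 of `C/[N:9]=[N+:3](\C)[N-:7]C`. In `c1coc([C:8]#[CH:2])c1` the alkyne carbon C8 carries a furan ring, joined through the ring carbon next to the ring oxygen, and the alkyne carbon C2 carries one hydrogen.

What is drawn as a whole? The step reads `C/[N:9]=[N+:3](\C)[N-:7]C.c1coc([C:8]#[CH:2])c1>>C[N:9]1[N:3](C)[N:7](C)[C:8](c2ccco2)=[CH:2]1`. The step drawn here, read from left to right, is a 1,3-dipolar cycloaddition of an azimine to an alkyne.

Where do the formal charges lie? The chain of the azimine runs N9, N3, N7, with a double bond between N9 and N3 and a single bond between N3 and N7. N3 has a formal positive charge, N7 a formal negative charge, and N9 has none. The alkyne has no formal charge.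

Which atoms meet? The two ends of the nitrogen chain meet the two alkyne carbons: N9 meets C2, the carbon with the hydrogen, and N7 meets C8, the carbon with the furan ring. Two bonds form, N9-C2 and N7-C8. At the saddle point the reacting atoms form a ring of five atoms.

What becomes of the bonds already there? N9-N3 drops to a single bond. C2-C8, a triple bond in the alkyne, is drawn as a double bond in the product. N3-N7 is drawn as a single bond on both sides of the arrow.

What is new in `C[N:9]1[CH:2]=[C:8](c2ccco2)[N:7](C)[N:3]1C`? It has a ring of three nitrogens in a row and two carbons, and it carries no formal charge. Each nitrogen still bears its methyl group, C2 its hydrogen and C8 the furan ring.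

The geometries come from B3LYP-D3(BJ)/def2-SVP; the barriers, electronic energies in the gas phase, count from the separated molecules. This step's barrier reads 27.5 kcal/mol at B3LYP/def2-SVP and 19.2 kcal/mol at B3LYP-D3(BJ)/def2-SVP, a move by -8.3 kcal/mol. Of its class 279 steps are computed alike: for them that move has a median of -8.8 kcal/mol, and eight of ten lie between -10.2 kcal/mol and -7.5 kcal/mol: this step lies inside that span. In eight of ten or more of these steps the class's median, added to the barrier at B3LYP/def2-SVP, gave the barrier at B3LYP-D3(BJ)/def2-SVP to within 1.4 kcal/mol: on a next step of the class computed alike allow for that much. This step's own sum, 18.7 kcal/mol, misses its barrier at B3LYP-D3(BJ)/def2-SVP by 0.5 kcal/mol: within the allowance; with nothing added the two barriers lie 8.3 kcal/mol apart; this step is one of the 279 steps counted.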